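`C[C:4](C)=[CH:7][CH2:1][O:6][S@@:9](C)=O`

Take the two bonds at stake, C4-S9 and C1-O6, in `C[C:4](C)=[CH:7][CH2:1][O:6][S@@:9](C)=O>>C[C:4](C)([CH:7]=[CH2:1])[S@:9](C)(=O)=[O:6]`. As drawn, from left to right, this step is a [2,3] rearrangement of an allyl sulfinate to an allyl sulfone. What does the left side hold? You have the allyl sulfinate: S9 carries a methyl group, an oxo oxygen and O6, and O6 is bonded to the methylene carbon C1. From C1 the chain runs to C7, and C7 is double-bonded to C4, which bears two methyl groups. What has to happen? C4-S9 forms and C1-O6 breaks. C4-C7 drops to a single bond, C7-C1 rises to a double bond, and O6-S9 rises to a double bond. What do you have on the right? The allyl sulfone: S9 holds two oxo oxygens and its methyl group, and C4 carries S9, two methyl groups and a vinyl group built from C7 and C1. At the saddle point the reacting atoms form a ring of five atoms. As its zero a barrier has the reactant at its lowest located minimum; nothing was optimised in a solvent model: the gas-phase geometries are kept, and the energy in such a model is computed on them as they are; the barriers told here are electronic energies, all at B3LYP-D3(BJ)/def2-SVP. This step's barrier is 34.2 kcal/mol in the gas phase and 29.2 kcal/mol in a conductor-like polarizable continuum model of acetonitrile, a shift of -5.0 kcal/mol with the change of medium. Looking at all 96 counted steps of this class, the barrier shifts by a median of -3.2 kcal/mol, in eight of ten steps by -4.4 kcal/mol to -2.5 kcal/mol; this step is one of the counted; it lies below that span. When a further step of the class is taken up, its barrier in the gas phase less 3.2 kcal/mol stands for the one in the conductor-like model of acetonitrile; the margin that goes with the estimate is 1.2 kcal/mol, the farthest that the span runs from its median; such a margin leaves the continuum model's own error aside. Carried out on this step, the rule gives 34.2 kcal/mol less 3.2 kcal/mol, that is 31.0 kcal/mol; computed in the conductor-like model of acetonitrile, the barrier is 29.2 kcal/mol; the gap, 1.8 kcal/mol, lies outside the margin; the barrier in the gas phase, left as it is, lies 5.0 kcal/mol from the value computed in the conductor-like model of acetonitrile.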